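Which bonds change in the step `FC=[C:7]=[O:8].O=[C:5]=[CH:2]C(F)(F)F>>O=[C:5]1[O:8]/[C:7](=C/F)[C@@H:2]1C(F)(F)F`, how high is its barrier, and in what sequence do the changes run along the path?

The structures show two ketenes. In the first, the central carbon C7 carries the oxygen O8, and the carbon next to C7 bears a fluorine and a hydrogen. In the second, the central carbon C5 carries its own oxygen, and the terminal carbon C2 next to it bears a hydrogen and the trifluoromethyl group. In the product, C2 is bonded to both C5 and C7, O8 is bonded to both C7 and C5, and C5 still carries its own oxygen as a carbonyl group. C7 has a double bond to the carbon that bears the fluorine, and the trifluoromethyl group stays on C2. The drawn product contains a four-membered ring.

As drawn, from left to right, this step is a [2+2] cycloaddition of two ketenes to a 4-alkylidene beta-lactone (the diketene type).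

Two bonds form, C2-C7 and C5-O8. C2-C5 drops to a single bond, and C7-O8 drops to a single bond. The pairs to follow are therefore C2 with C7 and C5 with O8, which start unbonded in the drawn reactants.

The forecaster reasoned that the terminal carbon of each ketene would carry excess electron density and that the central carbon would be electron-poor. It reasoned that C2 should therefore attack C7 as the natural first event. That attack would leave negative charge on O8 and positive charge on C5, and O8 should then close the ring by attacking C5. C2-C7 was thought to form clearly ahead of C5-O8. The forecaster argued that the trifluoromethyl group would lower the nucleophilicity of C2 and that this would raise the barrier. It thought the fluorine near C7 would stabilize the developing negative charge only modestly. The forecaster pictured a transition state midway between the complex and the lactone. The forecaster expected a considerable separation of charge along the path, and it reasoned that a flat region should appear behind the transition state ahead of the closure of C5-O8. A path of that kind would run in two stages.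

Now to the calculation, read from the reactant end of the path toward the product end. What follows is electronic energy at B3LYP-D3(BJ)/def2-SVP in the gas phase wherever nothing else is named, with each barrier counted from the complex of the two partners. By bond order is meant the Wiberg bond order in the IAO basis.

The atoms to look at are the same two pairs, C2 with C7 and C5 with O8. 3% into the stretch of the path in which the bonds change, the electronic energy at B3LYP-D3(BJ)/def2-SVP in the gas phase stands at 8.8 kcal/mol above the complex of the two partners; C2-C7 is 2.42 Å long (bond order 0.10), C5-O8 is 2.80 Å long (0.02).

Where does the transition state lie? The transition state comes at 42% of the stretch of the path in which the bonds change. The height of this saddle point is a barrier of 20.9 kcal/mol in electronic energy above the complex of the two partners at B3LYP-D3(BJ)/def2-SVP in the gas phase. Beside it stands a barrier of 21.5 kcal/mol in electronic energy above the complex of the two partners at ωB97M-V/def2-TZVP//B3LYP-D3(BJ)/def2-SVP in the gas phase. On the height of the climb, the blind forecast of 27.0 kcal/mol for the barrier in electronic energy above the complex of the two partners at B3LYP-D3(BJ)/def2-SVP in the gas phase lies 6.1 kcal/mol over the calculated value. For the place of the saddle point on the path, the blind forecast that the transition state would be central does not hold: judged by how far the bond changes have come, the transition state is early.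

The next place to look at lies past the transition state, at the same two pairs of atoms. 49% into the stretch of the path in which the bonds change, the electronic energy at B3LYP-D3(BJ)/def2-SVP in the gas phase stands at 19.9 kcal/mol above the complex of the two partners; C2-C7 is 1.65 Å long (bond order 0.74), C5-O8 is 2.32 Å long (0.21). The point at 49% of that stretch is not the path's end: its energy stands 52.4 kcal/mol above the minimum at the product end of the path. The calculation gives a -32.5 kcal/mol reaction energy in electronic energy between the minima at the two ends of the path at B3LYP-D3(BJ)/def2-SVP in the gas phase.

Do C2-C7 and C5-O8 change together, or one after the other? C2-C7 is further along than C5-O8 at the transition state. C2-C7 reaches half of its change at 36% of the stretch of the path in which the bonds change, and C5-O8 reaches half of its change at 69% of that stretch. The blind forecast that C2-C7 would change before C5-O8 along the path holds: along the path C2-C7 changes before C5-O8. As for the form of the path, the forecast that the path would run in two stages does not hold: along the path the bonds change in one stage.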